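What the forecaster had: the drawn structures, the bonds that change, the level, the medium and the question asked. What it lacked: every number of the calculation, meaning no energy, no length and no bond order. The step as drawn: `C1CC1[N+:9](=[CH2:8])[O-:3].CO[C:1](C)=[CH2:7]>>CO[C@:1]1(C)[O:3][N:9](C2CC2)[CH2:8][CH2:7]1`. The step drawn here, read from left to right, is a 1,3-dipolar cycloaddition of a nitrone to an alkene. Partner A is `[CH2:8]=[N+:9]([O-:3])C1CC1`, which bears O3, C8 and N9, and partner B is `[CH2:7]=[C:1](C)OC`, which bears C1 and C7.

Reading the drawing atom by atom. In partner A, N9 carries O3 and a cyclopropyl ring and is double-bonded to C8, a methylene end. N9 bears the formal plus charge and O3 the formal minus charge. In partner B, C1 carries a methoxy group and a methyl group and is double-bonded to C7, the other methylene end. In the product O3 is bonded to C1 and C8 to C7, so a five-membered ring of O3, N9, C8, C7 and C1 closes. Two bonds form: C8-C7 and O3-C1. C8-N9 drops to a single bond, and C7-C1 drops to a single bond. The cyclopropyl ring stays on N9, and the methoxy and methyl groups stay on C1, which becomes a ring carbon with two oxygens on it.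

Now the forecaster's line of thought, from those structures alone. The forecaster judged partner B electron rich because of the methoxy group on C1, with C7 as its nucleophilic end. The forecaster judged C8 to be the electrophilic end of partner A. It reasoned that the two partners should be polarity matched, and that this should keep the barrier down. The forecaster also expected the methyl and methoxy groups on C1 to add to the barrier at the oxygen end. The forecaster concluded that these two effects should yield one estimate of the barrier above the separated molecules.

For the saddle point, the forecaster expected C8-C7 to be comparatively short, since that bond would join the two matched termini. The forecaster expected O3-C1 to be long, since that bond would reach a carbon leaning cationic and carrying both groups. It reasoned that both distances should stay well beyond final bond lengths. The forecaster expected only modest distortion of both partners. The forecaster concluded that an exothermic ring closure should give a saddle point resembling the reactants, which would make the transition state early.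

On to the calculation. The convention for all energies from here on: unless the sentence names something else, read every energy as electronic energy at ωB97M-V/def2-TZVP on geometries from B3LYP-D3(BJ)/def2-SVP in the gas phase and every barrier as measured from the separated molecules. The transition state computed for this step is the endo one. Endo and exo go by the alkene's methyl group here, and not by its ether group. As for the profile, the path has a single stage. For the height of the saddle point, on the geometries optimised at B3LYP-D3(BJ)/def2-SVP, the saddle point's and those of the minima on both sides, the barrier in electronic energy above the separated molecules in the gas phase comes to 12.7 kcal/mol at B3LYP-D3(BJ)/def2-SVP, 12.4 kcal/mol at B3LYP-D3(BJ)/6-31G(d), 19.1 kcal/mol at M06-2X/def2-TZVP, 19.1 kcal/mol at ωB97X-D/def2-TZVP and 18.0 kcal/mol at ωB97M-V/def2-TZVP. The blind forecast of 11.5 kcal/mol for the barrier in electronic energy above the separated molecules at ωB97M-V/def2-TZVP//B3LYP-D3(BJ)/def2-SVP in the gas phase came out 6.5 kcal/mol too low.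

Looking at what each partner pays at the saddle point, the calculation has an electronic distortion energy of partner A of 17.7 kcal/mol at B3LYP-D3(BJ)/def2-SVP in the gas phase beside an electronic distortion energy of partner B of 13.0 kcal/mol at B3LYP-D3(BJ)/def2-SVP in the gas phase. Their mutual contact brings an electronic interaction energy of -17.9 kcal/mol between the two distorted partners at the transition state at B3LYP-D3(BJ)/def2-SVP in the gas phase. On the frontier orbitals, the gap from the HOMO of partner A to the LUMO of partner B at B3LYP-D3(BJ)/def2-SVP, 6.9 eV, is larger than the gap from the HOMO of partner B to the LUMO of partner A at B3LYP-D3(BJ)/def2-SVP, 5.2 eV. Over the whole step, the calculation arrives at a -38.5 kcal/mol reaction energy at ωB97M-V/def2-TZVP//B3LYP-D3(BJ)/def2-SVP in the gas phase, in electronic energy, between the separate, relaxed molecules of the two sides.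

Geometry of the saddle point next. The optimised structure has a C8-C7 distance of 2.15 Å at the transition state. The forecast of 2.15 Å for C8-C7 came out exactly right, which counts as a hit. The oxygen side of the ring shows an O3-C1 distance of 2.27 Å. The forecast of 2.45 Å for O3-C1 came out 0.18 Å too long. The finished ring carries a C8-C7 distance of 1.53 Å at the product end of the path and an O3-C1 distance of 1.42 Å.

Bond orders now, with their scheme: the bond orders are of Wiberg's kind, in the IAO basis and the charges are IAO charges, at B3LYP-D3(BJ)/def2-SVP. The two new bonds come in with a bond order of 0.40 for C8-C7 at the transition state and a bond order of 0.24 for O3-C1. The bonds already present among the reacting atoms come in with a bond order of 1.37 for C8-N9, a bond order of 1.46 for C7-C1 and a bond order of 1.17 for N9-O3. For the balance between the two new bonds there is a synchronicity of 0.77 at the transition state. C8-C7 has covered 40% of the way to its product bond order at the transition state, and O3-C1 has covered 25% of the way to its product bond order. The two forming bonds have made 33% of their change in bond order on average. The blind forecast that the transition state would be early holds: this is an early transition state.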